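Start with what is drawn. The diene `Cl[C:2]1=[CH:4]CC[CH:9]=[CH:6]1` is a six-membered ring that carries a chlorine on C2, next to the reacting end C4; the other reacting end, C9, has only ring carbons and a hydrogen on it. The partner `O=[N+]([O-])[CH:7]=[CH2:5]` has a nitro group on C7 and a plain methylene end at C5. To reach `O=[N+]([O-])[C@H:7]1[C@H:4]2CC[C@H:9]([CH:6]=[C:2]2Cl)[CH2:5]1`, C4-C7 forms and C9-C5 forms. C2-C6 rises to a double bond, with the chlorine still on C2. C4-C2, C6-C9 and C7-C5 each drop to a single bond. The reacting atoms form a ring of six at the transition state, and the path treated is the exo one.

The forecaster reasoned that the nitro group should activate the alkene strongly and bring the climb below that of an unactivated pair. It thought that the chlorine would matter little. The forecaster argued that the diene, already fixed in its reactive shape by the ring, would pay no price for getting there. For the reaction energy it expected a gain from trading two pi bonds for two sigma bonds, and it thought that the bicyclic skeleton would take back part of that gain.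

Before any energy, the convention: what follows is electronic energy at ωB97M-V/def2-TZVP on geometries from B3LYP-D3(BJ)/def2-SVP in the gas phase wherever nothing else is named, with each barrier counted from the separated molecules. For this cycloaddition the calculation finds a 16.6 kcal/mol barrier in electronic energy above the separated molecules at ωB97M-V/def2-TZVP//B3LYP-D3(BJ)/def2-SVP in the gas phase. On the height of the climb, the blind forecast of 15.0 kcal/mol for the barrier in electronic energy above the separated molecules at ωB97M-V/def2-TZVP//B3LYP-D3(BJ)/def2-SVP in the gas phase was 1.6 kcal/mol too low, which counts as a hit. The product side comes out with a reaction energy of -43.3 kcal/mol in electronic energy between the separate, relaxed molecules of the two sides at ωB97M-V/def2-TZVP//B3LYP-D3(BJ)/def2-SVP in the gas phase. The blind forecast of -36.0 kcal/mol for the reaction energy in electronic energy between the separate, relaxed molecules of the two sides at ωB97M-V/def2-TZVP//B3LYP-D3(BJ)/def2-SVP in the gas phase was 7.3 kcal/mol too high.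

One saddle point can carry several barrier values, depending on the method that scores it. Side by side, keeping the structures of the saddle point and of the minima on both sides as B3LYP-D3(BJ)/def2-SVP gave them, the barrier in electronic energy above the separated molecules in the gas phase is 8.4 kcal/mol at B3LYP-D3(BJ)/def2-SVP, 13.0 kcal/mol at B3LYP-D3(BJ)/def2-TZVP, 12.8 kcal/mol at M06-2X/6-311+G(d,p), 17.9 kcal/mol at ωB97X-D/def2-TZVP and 16.6 kcal/mol at ωB97M-V/def2-TZVP. Against the geometry's own method, in electronic energy in the gas phase, the change from B3LYP-D3(BJ)/def2-SVP to B3LYP-D3(BJ)/def2-TZVP//B3LYP-D3(BJ)/def2-SVP raises the barrier, counted from the separated molecules, by 4.6 kcal/mol. With another functional, in electronic energy in the gas phase, the change from B3LYP-D3(BJ)/def2-SVP to M06-2X/6-311+G(d,p)//B3LYP-D3(BJ)/def2-SVP raises the barrier, counted from the separated molecules, by 4.4 kcal/mol. Finally, in electronic energy in the gas phase, the change from B3LYP-D3(BJ)/def2-SVP to ωB97X-D/def2-TZVP//B3LYP-D3(BJ)/def2-SVP raises the barrier, counted from the separated molecules, by 9.5 kcal/mol.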